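What has to change between `O=[CH:9][O:2][CH:4](O)O` and its two products? C9-H4 forms, C4-H4 breaks, C9-O2 breaks, and C4-O2 rises to a double bond. Read off the drawn structures, H4 leaves C4 and arrives at C9, the formyl carbon, while O2, which joined C4 and C9, stays with C4. What comes out is `O=C(O)O` and `C=O`. The whole step reads `O=[CH:9][O:2][CH:4](O)O>>O[C:4](O)=[O:2].O=[CH2:9]`.

What does the saddle point look like? The reacting atoms C4, H4, C9 and O2 form a ring of four atoms there. The saddle point and the minima on both sides were optimised at B3LYP-D3(BJ)/def2-SVP; every other level enters as a single point on those structures.

A sceptic now has to ask what an energy in this account means at all. The convention is this: what follows is electronic energy at B3LYP-D3(BJ)/def2-SVP in the gas phase wherever nothing else is named, with each barrier counted from the minimum at the reactant end of the path.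

How high is the climb at the level that found the geometries? The calculation gives a barrier of 57.0 kcal/mol in electronic energy above the minimum at the reactant end of the path at B3LYP-D3(BJ)/def2-SVP in the gas phase. And what lies at the other end of the path? The same level returns a reaction energy of -7.2 kcal/mol in electronic energy between the minima at the two ends of the path at B3LYP-D3(BJ)/def2-SVP in the gas phase.

How does that number depend on the dispersion term? With the term left out, one obtains a barrier of 57.0 kcal/mol in electronic energy above the minimum at the reactant end of the path at B3LYP/def2-SVP//B3LYP-D3(BJ)/def2-SVP in the gas phase. Put as a shift, at B3LYP-D3(BJ)/def2-SVP, in electronic energy, the D3(BJ) dispersion term moves the barrier, counted from the minimum at the reactant end of the path, by 0.0 kcal/mol, which counts as about the same. For the two ends of the path, the computed value is a reaction energy of -7.9 kcal/mol in electronic energy between the minima at the two ends of the path at B3LYP/def2-SVP//B3LYP-D3(BJ)/def2-SVP in the gas phase.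

What remains open is the third level, which differs from the geometry's own in two respects. What does it make of the barrier? Here the result is a barrier of 58.5 kcal/mol in electronic energy above the minimum at the reactant end of the path at ωB97M-V/def2-TZVP//B3LYP-D3(BJ)/def2-SVP in the gas phase. For the products against the reactant, this level yields a reaction energy of -4.6 kcal/mol in electronic energy between the minima at the two ends of the path at ωB97M-V/def2-TZVP//B3LYP-D3(BJ)/def2-SVP in the gas phase. Which way does the barrier shift, and by how much? In the calculation, going from B3LYP-D3(BJ)/def2-SVP to ωB97M-V/def2-TZVP//B3LYP-D3(BJ)/def2-SVP, in electronic energy in the gas phase, raises the barrier, counted from the minimum at the reactant end of the path, by 1.5 kcal/mol.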